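Bonds first, straight from the step: `[Pd:4](<-[C:1]1N(CCN1c1c(cc(C)cc1C)C)c1c(C)cc(C)cc1C)([C@H:5](C(OC)=O)[CH2:6]c1ccc(OCc2cc(ccc2OC)C(OC)=O)cc1C)[Cl:2]>>[PdH:4]<-1(<-[C:1]2N(CCN2c2c(C)cc(C)cc2C)c2c(cc(C)cc2C)C)(<-[CH:6](=[CH:5]1C(=O)OC)c1ccc(cc1C)OCc1c(ccc(C(OC)=O)c1)OC)[Cl:2]` In the drawing Pd4-H6 forms while C6-H6 breaks; C6 joins Pd4 as part of the bound alkene. What happens here is the loss of a beta hydrogen from a palladium alkyl to the metal. Arrows mark atoms through which ligands lend electrons to the metal, and arrows from neighbouring carbons stand for one side-on hold. The origin of coordinates and energies is a neural network potential named OrbMol v2. At the start Pd4 carries a dimesityl imidazolidinylidene carbene and chloride. Pd4 also carries C5 as its alkyl carbon, with a methyl ester on C5; C6 bears an aryl ring with an ortho methyl and, para to C6, a long benzyl ether tail. Though it is not drawn, at the start H6 and C6 are already held by Pd4, an agostic contact. At the start C5 stands across Pd4 from C1, at the end the former H6 from Cl2, and no rearranged form was computed. The bound alkene ends with its two groups on opposite sides of the double bond. This is one step of the cycle, from a complex treated as formed.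

The forecaster worked from the structures, the kind of step and a remark on the starting form, with no number in hand. It took the start for a tight agostic complex, with the carbon-hydrogen bond already stretched and no site left to open, and reckoned that only a short slide of H6 onto the metal remained, which pointed to a small barrier. C5 across from the strongly donating carbene looked like help, and H6 opposite the weak chloride looked like a good place for a new hydride. The ester on C5 counted against this, making the alkyl enolate-like and tightening its hold on Pd4, while the aryl on C6 could support the growing alkene and its ortho methyl added crowding that favoured flattening; the benzyl ether tail was only a spectator. For the end, a hydride with an electron-poor alkene taking back-donation and held only moderately opposite the carbene, it judged the energy about level and a touch uphill, with a metal-carbon bond and an agostic contact traded for a hydride and a side-on alkene. It placed the saddle late and near the product, with Pd4-H6 almost a full hydride length and C6-H6 clearly stretched.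

Now for what the calculation gave. OrbMol v2 approximates ωB97M-V/def2-TZVPD, and a small network taught at that level on similar steps corrected the electronic energies. The electronic energies include no zero-point energy, while a hydrogen moves in this step. The zero is the first minimum, in gas-phase electronic energy. The computation returns a saddle point 1.4 kcal/mol above the start. One initial conformer lies behind the barrier. For the barrier the guess was 5.5 kcal/mol, 4.1 kcal/mol too high. The end lies 2.6 kcal/mol below the start, and for the end minus the start the guess came to 2.0 kcal/mol, 4.6 kcal/mol too high. One barrier of the step, forward or back, is near the error of the method.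

Geometry next, starting with the moving hydrogen. C6-H6 is 1.26 Å at the outset and 1.65 Å at the top, and the guess for C6-H6 at the saddle point, 1.42 Å, turned out 0.23 Å too short. At the top Pd4-H6 is 1.55 Å, at the finish 1.53 Å, and the guess for Pd4-H6 at the saddle point, 1.60 Å, lay 0.05 Å too long. Then the other contacts. At the outset Pd4-C6 is 2.25 Å, at the top 2.23 Å, and at the outset Pd4-C5 is 2.05 Å, at the top 2.13 Å, at the finish 2.24 Å. At the top C5-C6 is 1.41 Å; it is 1.47 Å at the outset and 1.37 Å at the finish. Pd4-Cl2 is 2.32 Å at the outset, 2.36 Å at the top and 2.41 Å at the finish, and Pd4-C1 is 2.05 Å at the outset, 2.02 Å at the top and 1.99 Å at the finish.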